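Bonds to make and break in `CN(C)[C:3]([O:4][CH2:9][C:5](F)=[CH2:6])=[S:7]>>CN(C)[C:3](=[O:4])[S:7][CH2:6][C:5](F)=[CH2:9]`: S7-C6 has to form, O4-C9 has to break. The step drawn here, read from left to right, is a concerted [3,3] rearrangement of an O-allylic thiono compound to the S-allylic thiolo compound. Note to self on the reactant, reading outward from the middle: C3 is the thiocarbonyl carbon. It carries a dimethylamino group through nitrogen, a double bond to S7 and a single bond to O4. O4 is bonded to the methylene carbon C9, and C9 is bonded to C5. C5 bears the fluorine and is double-bonded to the terminal methylene carbon C6. In the product, S7-C6 is the new bond, and S7-C3 drops to a single bond. C3-O4 rises to a double bond, giving a carbonyl at C3. C9-C5 rises to a double bond, with C9 now the terminal methylene, and C5-C6 drops to a single bond, leaving C6 a methylene on sulfur. At the saddle point the reacting atoms form a ring of six atoms, chair in shape. Counted from the reactant at its lowest located minimum: electronic energies, gas phase, geometries from B3LYP-D3(BJ)/def2-SVP throughout. The barrier of this step: 31.0 kcal/mol at B3LYP-D3(BJ)/def2-SVP; 36.5 kcal/mol at ωB97M-V/def2-TZVP; the move, +5.5 kcal/mol. The 201 steps of its class computed alike show +5.1 kcal/mol in the median for that change, eight of ten between +4.1 kcal/mol and +5.8 kcal/mol: this step lies inside that span. For a next step of this class computed alike, add the class's median to its barrier at B3LYP-D3(BJ)/def2-SVP and allow 1.0 kcal/mol either way for the barrier at ωB97M-V/def2-TZVP: of the steps counted, eight of ten or more bear that out. 5.5 kcal/mol is this step's miss with nothing added, 0.4 kcal/mol its miss with the median added (31.0 kcal/mol gives 36.1 kcal/mol, against 36.5 kcal/mol at ωB97M-V/def2-TZVP); the second is within the allowance. This step belongs to the 201 steps counted.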